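`O=[C:6]=[CH:2]Cl.c1ccc(CC[CH:8]=[O:5])cc1`

Four bonds to track, C2-C8, C6-O5, C2-C6 and C8-O5, in this reaction: `O=[C:6]=[CH:2]Cl.c1ccc(CC[CH:8]=[O:5])cc1>>O=[C:6]1[C@H:2](Cl)[C@@H:8](CCc2ccccc2)[O:5]1`. C2-C8 forms and C6-O5 forms. C2-C6 drops to a single bond, and C8-O5 drops to a single bond. Nothing on the list breaks outright, and no atom leaves: everything in the two partners ends up in the product.

Start with the left side. In chloroketene, `O=[C:6]=[CH:2]Cl`, C6 is the middle carbon, double-bonded to the unlabelled oxygen on one side and to C2 on the other, and C2 carries the chlorine and one hydrogen. The aldehyde `[O:5]=[CH:8]CCc1ccccc1` has C8 double-bonded to O5, and C8 carries one hydrogen and the two-methylene chain that ends in the phenyl ring.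

Atom by atom, for my own bookkeeping. C2 goes in with one double bond and comes out with four single bonds. C8 does the same. O5 goes in with one double bond and comes out with two single bonds, one to C8 and one to C6. C6 goes in with two double bonds and comes out with one, the double bond to its unlabelled oxygen, plus single bonds to C2 and O5.

Now trace the connections round: C6 to C2, C2 to C8, C8 to O5, O5 back to C6. That closes a loop, so the two new bonds build a ring from atoms of both partners. The product `O=[C:6]1[O:5][C@H:8](CCc2ccccc2)[C@H:2]1Cl` has a four-membered ring of three carbons and one oxygen, with a carbonyl group on one ring carbon, so it is a lactone. The chlorine stays on C2 and the phenyl-ended chain stays on C8, so those two substituents end up on adjacent ring carbons. C2 and C8 are both stereocentres as drawn, each holding one hydrogen, one substituent and two ring neighbours.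

No structure was relaxed in a solvent: each number there rests on single points at the gas-phase geometries and is set against the gas phase; energies are electronic, at B3LYP-D3(BJ)/def2-SVP, the barrier counted from the complex of the two partners; 0.5 kcal/mol or less counts as about the same. For this step, with C2-C8 and C6-O5 forming, the calculation gives a barrier of 18.6 kcal/mol in the gas phase. The conductor-like model lowers the barrier by 3.3 kcal/mol in acetonitrile and lowers it by 1.7 kcal/mol in toluene. SMD lowers the barrier by 3.8 kcal/mol in acetonitrile and lowers it by 1.9 kcal/mol in toluene. Which of the two continuum models is used, the conductor-like one or SMD, moves the barrier by no more than 0.5 kcal/mol for either solvent. Charges are IAO charges. The labelled atoms are C2 and C6 of the ketene and C8 and O5 of the aldehyde, where C2-C8 forms, C6-O5 forms, C2-C6 drops to a single bond and C8-O5 drops to a single bond. At the transition state the labelled atoms bear 0.15 e less charge, signs aside, than at the reactant end of the path. In every 100 steps computed alike whose labelled atoms bear over 0.10 e less charge, signs aside, at the transition state, acetonitrile in the conductor-like model lowers the barrier in 30, raises it in 35 and leaves it about the same in 35: this step belongs to the 30 with the lower barrier; in SMD acetonitrile lowers this step's barrier.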